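The forecaster could see the two drawn structures, `C[O:2][C:1](=[O:3])[C:7](N)=[C:6](N)N` and `C[O:2][C:6](N)(N)[C:7](N)=[C:1]=[O:3]`, the list of bonds that change, and the question asked. It could see no energy, no distance and no bond order from any calculation.

The drawn structures alone say the following. The methoxy oxygen O2 sits on the ester carbon C1 in the reactant and on C6 in the product. C1-O2 breaks and C6-O2 forms. C6 carries two amino groups, C7 carries one, and C7 links C1 to C6. The reacting atoms C1, O2, C6 and C7 therefore close a ring of four atoms on the way. In the drawing C7-C6 drops to a single bond, and C1-C7 rises to a double bond, so that C7, C1 and O3 end as a cumulated ketene unit.

The forecaster reasoned that the two amino groups on C6 would steady positive character developing there. It thought that the push of electron density through C7 toward the carbonyl group would help C1 to release the methoxy group. The forecaster pictured O2 as bridging both carbons through its lone pairs, in the manner of a tight ion pair. It argued that a four-membered bridge should be costly, and that the exchange of a conjugated ester for a ketene should make the step markedly uphill. From this the forecaster concluded that the transition state would be late and product-like. The breaking bond was expected to be largely gone, and the forming bond was expected to be somewhat longer than the breaking one. The barrier was expected to be high.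

Now the calculation. The geometry of the saddle point comes out with 1.75 Å for C6-O2 and 1.90 Å for C1-O2 at the transition state. For reference, the ends of the path show a C1-O2 distance of 1.38 Å at the reactant end of the path and a C6-O2 distance of 1.45 Å at the product end of the path. As to the shape of the path, the path runs in two stages through a single transition state, with no minimum between them. On the meaning of the electronic descriptors, the charges are IAO charges and the bond orders are of Wiberg's kind, in the IAO basis, at B3LYP-D3(BJ)/def2-SVP. The calculation gives a bond order of 0.51 for C6-O2 at the transition state and a bond order of 0.34 for C1-O2. For the migrating oxygen's two bonds as a pair, the two forming and breaking bonds have made 63% of their change in bond order on average. The carbon skeleton shows a bond order of 0.96 for C7-C6 and a bond order of 1.52 for C1-C7. The charges on the accepting carbon are given as C6 with a charge of 0.27 e at the reactant end of the path and C6 with a charge of 0.38 e at the transition state.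

The energies need a convention: barriers are counted from the minimum at the reactant end of the path; unless something else is named they are given in electronic energy, in the gas phase, at M06-2X/def2-TZVP//B3LYP-D3(BJ)/def2-SVP. The calculation gives a reaction energy of 44.8 kcal/mol in electronic energy between the minima at the two ends of the path at M06-2X/def2-TZVP//B3LYP-D3(BJ)/def2-SVP in the gas phase. For the climb to the saddle point it gives a 58.0 kcal/mol barrier in electronic energy above the minimum at the reactant end of the path at M06-2X/def2-TZVP//B3LYP-D3(BJ)/def2-SVP in the gas phase.

The verdicts come item by item. On the position of the saddle point: the blind forecast that the transition state would be late holds: the saddle point is late. On the breaking bond: the blind forecast of 2.05 Å for C1-O2 at the transition state came out 0.15 Å too long, which counts as a hit. On the forming bond: the forecast of 2.15 Å for C6-O2 came out 0.40 Å too long. On the barrier: the blind forecast of 48.0 kcal/mol for the barrier in electronic energy above the minimum at the reactant end of the path at M06-2X/def2-TZVP//B3LYP-D3(BJ)/def2-SVP in the gas phase came out 10.0 kcal/mol too low.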